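Look first at what hangs on the reacting carbons. In the diene `[CH2:1]=[CH:4][C:8](=[CH2:5])OC(C)=O` an acetoxy group sits on C8, an inner carbon, and the two methylene ends are C1 and C5. In the other partner, `N#C/[CH:6]=[CH:2]/Cl`, C6 carries a cyano group and C2 carries a chlorine, on opposite sides of the double bond. What has to happen? C1-C2 forms and C5-C6 forms, C4-C8 rises to a double bond, and C1-C4, C8-C5 and C2-C6 each drop to a single bond. The reacting atoms make a ring of six atoms at the transition state, in the exo arrangement, and the outcome is `CC(=O)OC1=CC[C@H](Cl)[C@@H](C#N)C1`.

How high would you put the climb with no computer at hand? The forecaster reasoned that the ester oxygen feeds electrons into the diene and that the cyano group pulls them out of the alkene. It thought that C1 and C2 would be the ends with the large orbital coefficients, so that this pairing should help, but it was mistaken about C1: the acetoxy group puts the diene's larger HOMO coefficient on C5. The forecaster argued that a second substituent on the alkene would cost something, and it expected the exo approach to give up a small stabilisation. For the reaction energy, the forecaster reasoned that trading two pi bonds for two sigma bonds should release much energy, and it expected the two neighbouring ring substituents to take a slice off that.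

Now you need a convention before any energy: what follows is electronic energy at ωB97M-V/def2-TZVP on geometries from B3LYP-D3(BJ)/def2-SVP in the gas phase wherever nothing else is named, with each barrier counted from the separated molecules. For this saddle point the calculation finds a barrier of 18.4 kcal/mol in electronic energy above the separated molecules at ωB97M-V/def2-TZVP//B3LYP-D3(BJ)/def2-SVP in the gas phase. On the height of the climb, the blind forecast of 22.0 kcal/mol for the barrier in electronic energy above the separated molecules at ωB97M-V/def2-TZVP//B3LYP-D3(BJ)/def2-SVP in the gas phase lies 3.6 kcal/mol over the calculated value. The blind forecast of -35.0 kcal/mol for the reaction energy in electronic energy between the separate, relaxed molecules of the two sides at ωB97M-V/def2-TZVP//B3LYP-D3(BJ)/def2-SVP in the gas phase lies 16.1 kcal/mol over the calculated value.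

From where else can you count? The two partners form a complex on their way in, and from there the same saddle point has a barrier of 23.6 kcal/mol in electronic energy above the complex of the two partners at ωB97M-V/def2-TZVP//B3LYP-D3(BJ)/def2-SVP in the gas phase. At the geometry's own level, counted from the complex of the two partners the barrier in electronic energy at B3LYP-D3(BJ)/def2-SVP in the gas phase is 6.8 kcal/mol higher than counted from the separated molecules. The depth of the complex is no sharp number here: in a double-zeta basis close partners borrow each other's basis functions, and that lowers both the complex and the transition state by a few kcal/mol against the separated molecules.

And what do other levels make of the same structures? Set side by side, keeping the structures of the saddle point and of the minima on both sides as B3LYP-D3(BJ)/def2-SVP gave them, the barrier in electronic energy above the separated molecules in the gas phase is 12.5 kcal/mol at B3LYP-D3(BJ)/def2-SVP, 15.7 kcal/mol at B3LYP-D3(BJ)/def2-TZVP, 14.6 kcal/mol at M06-2X/6-31G(d), 17.1 kcal/mol at ωB97X-D/def2-SVP and 18.4 kcal/mol at ωB97M-V/def2-TZVP.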